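Start with what hangs on the atoms that will react. In the furan `CO[c:4]1o[cH:5][cH:3][cH:6]1` the methoxy group sits on C4, next to the ring oxygen, while C5, on the other side of that oxygen, carries a plain hydrogen. C6 and C3 are the two ring carbons between them, each with its hydrogen. In the aldehyde `c1coc([CH:9]=[O:2])n1` the carbonyl carbon C9 holds a hydrogen and an oxazole ring, joined at the ring carbon between the ring oxygen and the ring nitrogen, and O2 is the carbonyl oxygen.

The carbonyl group has to add across C4 and C5, and it can do that two ways round. In the ortho pairing, as in `CO[c:4]1o[cH:5][cH:3][cH:6]1.c1coc([CH:9]=[O:2])n1>>CO[C@:4]12O[C@H:5]([CH:3]=[CH:6]1)[O:2][C@H:9]2c1ncco1`, the new bonds are C4-C9 and C5-O2. In the meta pairing, as in `CO[c:4]1o[cH:5][cH:3][cH:6]1.c1coc([CH:9]=[O:2])n1>>CO[C@:4]12O[C@H:5]([CH:3]=[CH:6]1)[C@@H:9](c1ncco1)[O:2]2`, the new bonds are C5-C9 and C4-O2. Each pairing comes as an exo path and an endo path, and the four products differ: `CO[C@:4]12[CH:6]=[CH:3][C@H:5]([O:2][C@H:9]1c1ncco1)O2` for exo ortho, `CO[C@@:4]12[CH:6]=[CH:3][C@@H:5](O1)[C@@H:9](c1ncco1)[O:2]2` for exo meta, `CO[C@:4]12[CH:6]=[CH:3][C@H:5]([O:2][C@@H:9]1c1ncco1)O2` for endo ortho and `CO[C@:4]12[CH:6]=[CH:3][C@H:5](O1)[C@@H:9](c1ncco1)[O:2]2` for endo meta. Whichever way round it goes, C9-O2 drops to a single bond, C4-C6 drops to a single bond, C3-C5 drops to a single bond, and C6-C3 rises to a double bond. At the transition state the reacting atoms form a ring of six atoms on every path.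

The forecaster reasoned that the methoxy group and the ring oxygen would let C4 carry positive charge well and would push electron density onto C5. It reasoned that the oxazole ring would make C9 a stronger electrophile. The forecaster expected that C5 would bond to C9 while O2 would close onto C4. The forecaster thought that the ortho pairing would put O2 on the carbon least able to support positive charge and would have a higher barrier. Within each pairing, the forecaster expected that the endo path would have the lower barrier. It thought that the oxazole ring lying over the furan would gain overlap and dipolar contact, and it judged that the small aldehyde hydrogen would cost little.

What follows is electronic energy at ωB97M-V/def2-TZVP on geometries from B3LYP-D3(BJ)/def2-SVP in the gas phase, with each barrier counted from the separated molecules, wherever nothing else is named. Now the four barriers. The blind forecast that the barriers would rise in the order the endo meta path, the exo meta path, the endo ortho path and the exo ortho path holds as far as the calculation tells them apart: in rising order of the barrier in electronic energy above the separated molecules at ωB97M-V/def2-TZVP//B3LYP-D3(BJ)/def2-SVP in the gas phase: the endo meta path, 11.6 kcal/mol, and the exo meta path, 12.2 kcal/mol, about the same; the endo ortho path, 20.7 kcal/mol; the exo ortho path, 22.4 kcal/mol.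

Take the meta pair. The barrier in electronic energy above the separated molecules at ωB97M-V/def2-TZVP//B3LYP-D3(BJ)/def2-SVP in the gas phase of the endo meta path and that of the exo meta path lie 0.6 kcal/mol apart, which counts as about the same, and the endo meta path and the exo meta path lie too close to name a winner. Across the two pairings, the barrier in electronic energy above the separated molecules at ωB97M-V/def2-TZVP//B3LYP-D3(BJ)/def2-SVP in the gas phase of the endo meta path lies 9.1 kcal/mol below that of the endo ortho path. The whole series spans a range of 10.8 kcal/mol between the lowest and the highest value of the barrier in electronic energy above the separated molecules at ωB97M-V/def2-TZVP//B3LYP-D3(BJ)/def2-SVP in the gas phase in the series.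

The lengths of the two forming bonds come next, at each saddle point. The bond orders are of Wiberg's kind, in the IAO basis, at B3LYP-D3(BJ)/def2-SVP. Begin with the exo ortho path, where the calculation has lengths of 2.02 Å for C4-C9 and 1.82 Å for C5-O2 at the transition state of the exo ortho path. On average the two forming bonds stand at 55% of their change in bond order. At the transition state of the exo ortho path, C5-O2 and C4-C9 are about equally far along.

The exo meta path pairs different atoms, and its optimised structure has lengths of 1.85 Å for C5-C9 and 2.07 Å for C4-O2 at the transition state of the exo meta path. On average the two forming bonds stand at 49% of their change in bond order, and at the transition state of the exo meta path, C5-C9 is further along than C4-O2.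

The endo ortho path makes the same bonds as the exo ortho path, and its saddle point has lengths of 1.97 Å for C4-C9 and 1.90 Å for C5-O2 at the transition state of the endo ortho path. On average the two forming bonds stand at 53% of their change in bond order.

The endo meta path makes the same bonds as the exo meta path, with lengths of 1.83 Å for C5-C9 and 2.07 Å for C4-O2 at the transition state of the endo meta path. On average the two forming bonds stand at 50% of their change in bond order, and C5-C9 is further along than C4-O2 at the transition state of the endo meta path.

On where each saddle point stands between the starting molecules and the product, the transition state is central in all four paths. How even is the bond making on each path? In rising order of the synchronicity at the transition state: the endo meta path, 0.67, and the exo meta path, 0.68, about the same; the endo ortho path, 0.92; the exo ortho path, 0.98.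

Last come the products, as the calculation sets them against the starting molecules: in rising order of the reaction energy in electronic energy between the separate, relaxed molecules of the two sides at ωB97M-V/def2-TZVP//B3LYP-D3(BJ)/def2-SVP in the gas phase: the exo meta path, -7.0 kcal/mol, and the endo meta path, -6.6 kcal/mol, about the same; the exo ortho path, -1.6 kcal/mol, and the endo ortho path, -1.4 kcal/mol, about the same. Does the reaction energy go along with the barrier here? Among the four paths, in every pair that differs in both, the lower barrier in electronic energy above the separated molecules at ωB97M-V/def2-TZVP//B3LYP-D3(BJ)/def2-SVP in the gas phase goes with the lower reaction energy between the separate, relaxed molecules of the two sides; in one further pair the barrier differs though the reaction energy does not.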